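What did the forecaster have? It had the structures, the two bonds that change, the level and the medium. It had no number of the calculation. I start from the same drawing: `C(N1CCC(N2Cc3c(cccc3)NC2=O)CC1)(=O)O[C@@H](c1ccccn1)Cc1cc2c(c(C)c1)[nH]n[c:1]2[Cl:7].C[NH:4]C>>c1(cc(c2c([c:1]([NH+:4](C)C)n[nH]2)c1)C)C[C@H](c1ncccc1)OC(=O)N1CCC(CC1)N1C(=O)Nc2ccccc2C1.[Cl-:7]`

The drawing shows an attack by a neutral amine at a chlorine-bearing heteroaryl carbon.

In the substrate, C1 sits in the five-membered ring, bonded to a ring nitrogen, and it carries Cl7. The dimethylamine brings N4, with two methyl groups and one hydrogen. C1-N4 forms. C1-Cl7 breaks. The product keeps that hydrogen on N4, so N4 bears a positive charge, and chloride stands as a separate ion.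

Now I retell the forecaster's line. The forecaster reasoned that nothing would stabilise the charge separation in this ion pair. It concluded that the ion pair would lie high in energy. It reasoned that C1 would get only modest help from the neighbouring ring nitrogen. The forecaster thought the fused ring system would offer little stabilisation. Attack at C1 should also disturb the five-membered ring. The forecaster expected all of these costs to show in the barrier. The transition state should resemble the product, since the ion pair would be so costly. The forecaster thought C1-Cl7 would be stretched well beyond its normal length, and it thought C1-N4 would be substantially formed.

Now I turn to the calculation. Behind both geometries and energies stands a neural network potential named OrbMol v2. Barriers count from the complex of the two partners, in gas-phase free energy (298 K and 1 atm, low modes treated after Grimme), except where stated.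

I take the energy of the step. I write down a 5.6 kcal/mol reaction energy between the minima at either end, with the products still together as an ion pair.

Next comes the climb. For this step I get a 37.7 kcal/mol barrier. The blind guess of 45.0 kcal/mol for the barrier lies 7.3 kcal/mol over the calculated value. The path was followed from one starting conformer.

On to the bonds. GFN2-xTB gave both the charges and the Wiberg bond orders. I read a C1-N4 bond order of 0.58 in the transition structure, beside a C1-Cl7 bond order of 0.72.

Now the lengths, one bond at a time. For the bond to chlorine, the reactant gives C1-Cl7 of length 1.71 Å at the start of the path. Next to it I set C1-Cl7 measuring 1.95 Å at the saddle point. The forecast of 2.30 Å for C1-Cl7 is 0.35 Å longer than the calculated value.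

Then the bond to nitrogen. The product gives C1-N4 at 1.45 Å at the path's end. Next to it I set C1-N4 measuring 1.73 Å in the transition state. The guess of 1.70 Å for C1-N4 is 0.03 Å shorter than the calculated value. The potential approximates ωB97M-V with def2-TZVPD. The energy of the saddle point was lowered by three tenths of a kcal/mol, a shift fitted to DFT on related steps.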